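Let us begin at the reactant end of the path, where every bond stands as drawn on the left of this reaction: `CN(C)C(=O)[c:13]1[c:7]([O:8][CH2:2][CH:3]=[CH2:11])[cH:1][cH:6][cH:10][cH:9]1>>CN(C)C(=O)[C:13]1=[CH:9][CH:10]=[CH:6][C@@H:1]([CH2:11][CH:3]=[CH2:2])[C:7]1=[O:8]`. Take the left side atom by atom. You have a six-membered carbon ring made of C1, C6, C10, C9, C13 and C7. C7 carries O8, and O8 carries a three-carbon allyl chain, C2, C3 and C11, with the double bond between C3 and C11. C13, the ring neighbour of C7 on one side, carries the dimethylamide group; C1, the neighbour on the other side, carries a hydrogen.

The step drawn here, read from left to right, is a Claisen-type [3,3]-sigmatropic rearrangement of an allyl vinyl or allyl aryl ether, sulfide or amine.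

Now compare the two sides of the arrow. You see that C1-C11 forms and O8-C2 breaks. C7-O8 rises to a double bond, C2-C3 rises to a double bond, and C3-C11 drops to a single bond. On the right, C1 holds its hydrogen and the allyl chain, attached through C11, and C2 is now the methylene end of that chain. Trace C1, C7, O8, C2, C3 and C11 and you count six atoms in a row, with the new bond joining the two ends of that row. The carbon ring stays six-membered, C7 is now a ketone carbon, and C6-C10 and C9-C13 are drawn as double bonds.

Two things stay open for you to follow: the place of the transition state on the path, and the order in which the two drawn bonds change.

Two conventions first. The level is B3LYP-D3(BJ)/def2-SVP in the gas phase, the energies are given in electronic energy and a barrier is counted from the minimum at the reactant end of the path, unless something else is named. By bond order is meant the Wiberg bond order in the IAO basis, by charge the IAO charge.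

Put your eye on C1 and C11, and on O8 and C2. Once 4% of the stretch of the path in which the bonds change lies behind, the electronic energy at B3LYP-D3(BJ)/def2-SVP in the gas phase has come to 12.1 kcal/mol above the minimum at the reactant end of the path; C1-C11 measures 2.64 Å (bond order 0.05), O8-C2 measures 1.56 Å (0.83).

Where does the transition state lie? The transition state lies at 55% of the stretch of the path in which the bonds change. How high does it stand? The climb comes out as a 31.0 kcal/mol barrier above the minimum at the reactant end of the path, in electronic energy at B3LYP-D3(BJ)/def2-SVP in the gas phase. Right beside it stands a 37.2 kcal/mol barrier above the minimum at the reactant end of the path, in electronic energy at ωB97M-V/def2-TZVP//B3LYP-D3(BJ)/def2-SVP in the gas phase.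

Which of the two bonds, C1-C11 or O8-C2, has come further there? At the transition state, O8-C2 is further along than C1-C11. How far has the pair moved in bond order at that point? At the transition state the two forming and breaking bonds stand, on average, at 55% of their change in bond order; under 40% counts as early and over 60% as late, so it is central; the per cent of the stretch measures something else, the place on the way.

And do the two bonds change together or one after the other? Along the path C1-C11 lags behind O8-C2. At which places does each reach the middle of its change? O8-C2 is half changed at 37% of the stretch of the path in which the bonds change, and C1-C11 is half changed at 64% of that stretch. Along the path the bonds change in one stage.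

Look once more at C1-C11 and O8-C2. Once 97% of the stretch of the path in which the bonds change lies behind, the electronic energy at B3LYP-D3(BJ)/def2-SVP in the gas phase has come to 18.8 kcal/mol above the minimum at the reactant end of the path; C1-C11 measures 1.69 Å (bond order 0.84), O8-C2 measures 2.53 Å (0.04).

At 97% of that stretch the path is not yet at its end: the energy there lies 6.5 kcal/mol above the minimum at the product end of the path. The calculation gives a reaction energy of 12.3 kcal/mol between the minima at the two ends of the path, in electronic energy at B3LYP-D3(BJ)/def2-SVP in the gas phase.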